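`COC[C:6]1=[C:2](C(F)(F)F)[C@@H:1]2CC[C@H:9]1[C:3]2=[O:4]>>COC[C:6]1=[CH:9]CC[CH:1]=[C:2]1C(F)(F)F.[C-:3]#[O+:4]`

`CCC[C:6]1=[C:2](C(F)(F)F)[C@H:1]2CC[C@@H:9]1[C:3]2=[O:4]>>CCC[C:6]1=[CH:9]CC[CH:1]=[C:2]1C(F)(F)F.[C-:3]#[O+:4]`

As drawn, from left to right, either reaction is a cheletropic loss of carbon monoxide from a cyclic ketone to a diene.

The skeleton is common to the methoxymethyl member and the propyl member: a six-membered carbon ring with a one-carbon bridge across it, joining C1 and C9. That bridge is the ketone carbon C3, double-bonded to O4. C1 and C9 are the bridgehead carbons, each with one hydrogen. Two methylene groups link them along one side of the ring, and along the other side runs C2, C6 and the double bond between them. C2 carries a trifluoromethyl group in both members.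

The bond changes are also shared. Two bonds break, C1-C3 and C9-C3, and the bridge leaves as carbon monoxide, made up of C3 and O4. In the ring left behind, C1-C2 rises to a double bond, C6-C9 rises to a double bond, and C2-C6 drops to a single bond; in the departing bridge, C3-O4 rises to a triple bond.

One group differs, and it sits on C6. In the methoxymethyl member, C6 carries a methylene group bonded to an oxygen that bears a methyl group. In the propyl member, it carries a straight chain of three carbons. C6 keeps the same three neighbours from start to finish, and it stands next to C9, an atom that gives up its bond to C3. No bond inside the changed group breaks or forms.

The products are carbon monoxide and a six-membered ring with two double bonds linked through C2-C6, with the trifluoromethyl group on C2 and the methoxymethyl or propyl group on C6.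

For either member a barrier is the height above the reactant at its lowest located minimum; the numbers compared are electronic energies in the gas phase; no lower barrier is named where the two lie within 1.0 kcal/mol; one set of geometries, from B3LYP-D3(BJ)/def2-SVP, serves both levels.

The methoxymethyl member's barrier stands at 34.7 kcal/mol and the propyl member's at 35.8 kcal/mol at M06-2X/def2-TZVP; between the two lies a gap of 1.1 kcal/mol, the methoxymethyl member being the lower.

At ωB97M-V/def2-TZVP one finds a barrier of 37.5 kcal/mol for the methoxymethyl member and of 38.6 kcal/mol for the propyl member: the methoxymethyl member has the lower barrier, by 1.1 kcal/mol.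

From M06-2X/def2-TZVP to ωB97M-V/def2-TZVP the methoxymethyl member's barrier moves by +2.8 kcal/mol and the propyl member's by +2.8 kcal/mol: taken as the propyl member's barrier less the methoxymethyl member's, the gap is +1.1 kcal/mol before the change and after, the same to the tenth.

For the 320 pairs counted in this class, which 264 reactions make up, the same change of level moves a barrier by 2.4 kcal/mol in the median and a pair's gap by 0.2 kcal/mol, sizes without sign; eight of ten gaps move by 0.4 kcal/mol or less; counted over the 144 pairs whose gap is called at M06-2X/def2-TZVP: the same order at ωB97M-V/def2-TZVP in 123, the other order in none, too close to call in 21; the count takes in this pair too.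

With a further pair of the class in view, what the gap is at M06-2X/def2-TZVP serves as the estimate at ωB97M-V/def2-TZVP, and eight of ten stay within 0.4 kcal/mol of that; the barriers themselves move at least twice as far: 2.4 kcal/mol in the median against 0.2 kcal/mol; these numbers leave aside how near either level comes to the truth.

For this pair the gap's move is 0.0 kcal/mol: within the 0.4 kcal/mol that covers eight cases of ten; the pair's order holds: the methoxymethyl member has the lower barrier at M06-2X/def2-TZVP and at ωB97M-V/def2-TZVP.

How often such an estimate holds was counted on some computed cases of the class; for further cases it may hold less often.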